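`[CH:5]#[N+:4][CH2-:9].COc1cccc([C:3]#[CH:7])c1`

C3 carries the aryl ring, a benzene ring with a methoxy group meta to the alkyne, and its partner C7 is the terminal alkyne carbon with one hydrogen. On the other molecule, C5 is a terminal carbon with one hydrogen, triple-bonded to the positive nitrogen N4, and C9 is a methylene end with the formal negative charge, also bonded to N4. Nothing else sits on the four carbons that react. Written out, the step is `[CH:5]#[N+:4][CH2-:9].COc1cccc([C:3]#[CH:7])c1>>COc1cccc([C:3]2=[CH:7][CH:5]=[N:4][CH2:9]2)c1`. Two bonds form, C5-C7 and C9-C3. C7-C3 and C5-N4, triple bonds on the left, are drawn as double bonds on the right. The product has a five-membered ring holding one nitrogen.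

As drawn, from left to right, this step is a 1,3-dipolar cycloaddition of a nitrile ylide to an alkyne.

The forecaster reasoned that the filled orbital of this high-lying dipole would pair very well with the empty orbital of the alkyne. The barrier should then be small. It reasoned that a linear dipole closing to a ring with conjugated double bonds would lie strongly downhill. A large negative reaction energy would be the result.

Next, how high the climb is, and which of its several numbers I mean. Convention for these notes: energies are given in electronic energy at ωB97M-V/def2-TZVP//B3LYP-D3(BJ)/def2-SVP in the gas phase, unless something else is named, and a barrier is counted from the separated molecules. The calculation arrives at a barrier in electronic energy above the separated molecules at ωB97M-V/def2-TZVP//B3LYP-D3(BJ)/def2-SVP in the gas phase that comes to 8.8 kcal/mol. The blind forecast of 7.0 kcal/mol for the barrier in electronic energy above the separated molecules at ωB97M-V/def2-TZVP//B3LYP-D3(BJ)/def2-SVP in the gas phase came out 1.8 kcal/mol too low, which counts as a hit.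

Now the same saddle point in other kinds of energy, starting from that bare electronic value. Zero-point energy comes in with a barrier in electronic energy with zero-point energy above the separated molecules at ωB97M-V/def2-TZVP//B3LYP-D3(BJ)/def2-SVP in the gas phase that comes to 9.7 kcal/mol. Enthalpy brings a barrier in enthalpy above the separated molecules at ωB97M-V/def2-TZVP//B3LYP-D3(BJ)/def2-SVP in the gas phase that comes to 9.3 kcal/mol. The harmonic free energy yields a barrier in free energy (harmonic, 1 atm) above the separated molecules at ωB97M-V/def2-TZVP//B3LYP-D3(BJ)/def2-SVP in the gas phase that comes to 20.7 kcal/mol. Treating the low modes after Grimme leads to a barrier in free energy (low modes after Grimme, 1 atm) above the separated molecules at ωB97M-V/def2-TZVP//B3LYP-D3(BJ)/def2-SVP in the gas phase that comes to 21.6 kcal/mol. For a dissolved species, the standard state of a free energy is a fixed molar concentration, in place of a fixed gas pressure. With that state the harmonic route leaves a barrier in free energy (harmonic, 1 M) above the separated molecules at ωB97M-V/def2-TZVP//B3LYP-D3(BJ)/def2-SVP in the gas phase that comes to 18.8 kcal/mol. The low-mode route leaves a barrier in free energy (low modes after Grimme, 1 M) above the separated molecules at ωB97M-V/def2-TZVP//B3LYP-D3(BJ)/def2-SVP in the gas phase that comes to 19.7 kcal/mol.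

Back to electronic energy, for the same geometries under other functionals: on the geometries optimised at B3LYP-D3(BJ)/def2-SVP, the saddle point's and those of the minima on both sides, the barrier in electronic energy above the separated molecules in the gas phase comes to 6.1 kcal/mol at B3LYP-D3(BJ)/def2-SVP, 9.1 kcal/mol at M06-2X/def2-TZVP, 8.9 kcal/mol at ωB97X-D/6-311+G(d,p), 10.0 kcal/mol at ωB97X-D/def2-TZVP and 8.8 kcal/mol at ωB97M-V/def2-TZVP. The shifts against the geometry's own level come next. Set against B3LYP-D3(BJ)/def2-SVP, M06-2X/def2-TZVP//B3LYP-D3(BJ)/def2-SVP raises the barrier, counted from the separated molecules, by 3.0 kcal/mol, both in electronic energy in the gas phase. Set against B3LYP-D3(BJ)/def2-SVP, ωB97X-D/6-311+G(d,p)//B3LYP-D3(BJ)/def2-SVP raises the barrier, counted from the separated molecules, by 2.8 kcal/mol, both in electronic energy in the gas phase. Set against B3LYP-D3(BJ)/def2-SVP, ωB97X-D/def2-TZVP//B3LYP-D3(BJ)/def2-SVP raises the barrier, counted from the separated molecules, by 3.9 kcal/mol, both in electronic energy in the gas phase.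

Last come the continuum solvent models, one pair for each solvent. Going from the gas phase to a conductor-like polarizable continuum model of acetonitrile at B3LYP-D3(BJ)/def2-SVP, in electronic energy, raises the barrier, counted from the separated molecules, by 2.0 kcal/mol, while going from the gas phase to the SMD (solvation model based on density) continuum model of acetonitrile at B3LYP-D3(BJ)/def2-SVP, in electronic energy, raises the barrier, counted from the separated molecules, by 1.5 kcal/mol. Going from the gas phase to a conductor-like polarizable continuum model of toluene at B3LYP-D3(BJ)/def2-SVP, in electronic energy, raises the barrier, counted from the separated molecules, by 1.1 kcal/mol, while going from the gas phase to the SMD (solvation model based on density) continuum model of toluene at B3LYP-D3(BJ)/def2-SVP, in electronic energy, moves the barrier, counted from the separated molecules, by 0.8 kcal/mol, which counts as about the same.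

Now where the step leads. The path closes with a reaction energy in electronic energy between the minima at the two ends of the path at ωB97M-V/def2-TZVP//B3LYP-D3(BJ)/def2-SVP in the gas phase that comes to -92.9 kcal/mol. The geometry's own level gives a reaction energy in electronic energy between the minima at the two ends of the path at B3LYP-D3(BJ)/def2-SVP in the gas phase that comes to -89.6 kcal/mol. The separate molecules show a reaction energy in electronic energy between the separate, relaxed molecules of the two sides at ωB97M-V/def2-TZVP//B3LYP-D3(BJ)/def2-SVP in the gas phase that comes to -95.9 kcal/mol. The blind forecast of -70.0 kcal/mol for the reaction energy in electronic energy between the separate, relaxed molecules of the two sides at ωB97M-V/def2-TZVP//B3LYP-D3(BJ)/def2-SVP in the gas phase came out 25.9 kcal/mol too high.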